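Question: how does the reaction `C[C:3](C)=[CH:5]C(F)(F)F.CC(C)[C:2](=[O:8])[O:1][OH:7]>>C[C:3]1(C)[C@H:5](C(F)(F)F)[O:7]1.CC(C)[C:2]([OH:8])=[O:1]` run, bond by bond, and how high is its barrier?

C3 carries two methyl groups. C5, its partner in the double bond of `CC(C)=CC(F)(F)F`, carries one hydrogen and the trifluoromethyl group. In `CC(C)[C:2](=[O:8])[O:1][OH:7]`, C2 carries the isopropyl group, the carbonyl oxygen O8 and the peroxide chain; O1 sits on C2, and O7 sits on O1 and bears H7.

As drawn, from left to right, this step is an epoxidation of an alkene by a peracid (the Prilezhaev reaction).

As drawn, three bonds form, namely C3-O7, C5-O7 and H7-O8, and two break, namely O7-O1 and O7-H7. O7 bridges C3 and C5 in `C[C:3]1(C)[O:7][C@H:5]1C(F)(F)F`, and the former H7 sits on O8 in `CC(C)C(=O)O`.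

The forecaster reasoned that the trifluoromethyl group would pull electron density out of the double bond, and that oxygen transfer would therefore be slower than for an ordinary alkene. It expected a barrier raised above that of electron-rich alkenes. The forecaster took C3, with its two methyl groups, for the nucleophilic end, which is probably mistaken, as those groups push the π electrons towards C5; on the forecaster's premise, O7 should approach C3 first. C3-O7 was expected to change earlier than O7-O1, whose rupture would lag behind. The forecaster judged that the exothermic transfer would make the transition state earlier and that the electron-poor alkene would push it later; it concluded that the transition state would be central. The forecaster expected a single transition state with no intermediate, so the path should run in one stage.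

What follows is electronic energy at B3LYP-D3(BJ)/def2-SVP in the gas phase wherever nothing else is named, with each barrier counted from the complex of the two partners, and the bond orders are of Wiberg's kind, in the IAO basis.

In the calculation, with the eye on O7, at 24% of the stretch of the path in which the bonds change the electronic energy at B3LYP-D3(BJ)/def2-SVP in the gas phase is 18.2 kcal/mol above the complex of the two partners, with C3-O7 at 2.39 Å (bond order 0.12), C5-O7 at 2.07 Å (0.22), H7-O8 at 1.63 Å (0.14), O7-H7 at 1.01 Å (0.72), O7-O1 at 1.72 Å (0.68).

Where does the transition state lie? The transition state comes at 38% of the stretch of the path in which the bonds change. The blind forecast that the transition state would be central does not hold: the several forming and breaking bonds have made 29% of their change in bond order at the transition state, on average: by that measure (under 40% early, over 60% late) it is early; where it lies on the way, in per cent of the stretch, is another measure.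

How high is the barrier? The calculation assigns the step a barrier in electronic energy above the complex of the two partners at ωB97M-V/def2-TZVP//B3LYP-D3(BJ)/def2-SVP in the gas phase that comes to 31.4 kcal/mol. Beside it stands a barrier in electronic energy above the complex of the two partners at B3LYP-D3(BJ)/def2-SVP in the gas phase that comes to 20.7 kcal/mol. The blind forecast of 17.0 kcal/mol for the barrier in electronic energy above the complex of the two partners at B3LYP-D3(BJ)/def2-SVP in the gas phase came out 3.7 kcal/mol too low.

Do the bonds change together or one after the other? The blind forecast that C3-O7 would change before O7-O1 along the path does not hold: along the path C3-O7 lags behind O7-O1. In figures, O7-O1 is half changed at 37% of the stretch of the path in which the bonds change, and C3-O7 is half changed at 68% of that stretch. For the two carbons, along the path C5-O7 changes before C3-O7. The blind forecast that O7 would approach C3 first does not hold. At H7, along the path H7-O8 and O7-H7 change together. The blind forecast that the path would run in one stage holds: the path runs in one stage.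

Now to H7 and O8: at 74% of the stretch of the path in which the bonds change the electronic energy at B3LYP-D3(BJ)/def2-SVP in the gas phase is 2.0 kcal/mol above the complex of the two partners, with C3-O7 at 1.97 Å (bond order 0.53), C5-O7 at 1.48 Å (0.88), H7-O8 at 1.30 Å (0.43), O7-H7 at 1.24 Å (0.42), O7-O1 at 2.23 Å (0.08).

At 74% of that stretch the path is not yet at its end: the energy there lies 54.0 kcal/mol above the minimum at the product end of the path. The calculation gives a -52.0 kcal/mol reaction energy in electronic energy between the minima at the two ends of the path at B3LYP-D3(BJ)/def2-SVP in the gas phase.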